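In `[H]/N=[C:5](\[O:7]C)[C:1](C)(C)[C:9]#N>>C[C:1](C)=[C:5]=N.C[O:7][C:9]#N`, C5 carries the methoxy group through O7 and a double bond to a nitrogen with one hydrogen. Its neighbour C1 bears two methyl groups and the cyano group, attached through C9.

A carbon-oxygen bond forms, a carbon-carbon bond breaks, a carbon-oxygen bond breaks and a carbon-carbon single bond becomes a double bond: this step and the other members of its class, steps that start from one molecule, taken from two public data sets and computed anew, share this pattern of bonds.

Membership goes by the changing bonds and by which of them share an atom, not by what else the molecule bears; the largest member has 10 non-hydrogen atoms.

What goes in, and what comes out? The reactant is one molecule, an imidate that also bears a nitrile. The step splits it into two molecules, a ketenimine and methyl cyanate.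

Which bonds change between the labelled atoms? C5-O7 breaks, which takes the oxygen off the imidate carbon. C1-C9 breaks, which takes the cyano group off C1. O7-C9 forms as the new single bond between these two departing fragments, and C1-C5 rises to a double bond.

Which atoms make up the ring at the saddle point? There the reacting atoms form a ring of four atoms, running from C1 to C5, on to O7, on to C9 and back to C1. Its four sides are the four bonds that change.

What is new in the products? In the ketenimine, C5 has a double bond on each side, one to nitrogen and one to C1, and C1 bears its two methyl groups. In methyl cyanate, O7 bridges the methyl group and the nitrile carbon C9.

In this class one molecule passes through the saddle point; level, geometries and harmonic frequencies: B3LYP-D3(BJ)/def2-SVP; an ideal gas, 298.15 K, 1 atm; barriers count from the minimum at the reactant end of the path.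

Three terms lead from the electronic barrier to the free energy of activation: zero-point energy, thermal enthalpy, and minus the temperature times the entropy, each as a change.

The electronic barrier of this step, 79.1 kcal/mol, becomes 74.7 kcal/mol in free energy: the correction amounts to -4.4 kcal/mol.

A lone molecule gives up neither its translation nor much of its rotation on the way up, so the entropy term stays small: -1.1 kcal/mol.

The class is counted over 325 steps: their median correction is -2.8 kcal/mol, and four in five of them fall between -4.6 kcal/mol and -1.5 kcal/mol; the step told here lies inside that range.

A margin of 1.8 kcal/mol around the electronic barrier less 2.8 kcal/mol took in at least four in five of these steps: keep it for a further step.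

The rule's answer for this step is 76.3 kcal/mol, the calculated barrier 74.7 kcal/mol; they part by 1.6 kcal/mol: inside the margin.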